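`N#Cc1ccc([C:8]#[N+:9][S-:2])cc1.CS[CH:1]=[CH2:5]>>CS[C@@H:1]1[C:8](c2ccc(C#N)cc2)=[N:9][S:2][CH2:5]1`

`[CH:8]#[N+:9][S-:2].CS[CH:1]=[CH2:5]>>CS[C@H:1]1[CH:8]=[N:9][S:2][CH2:5]1`

As drawn, from left to right, either reaction is a 1,3-dipolar cycloaddition of a nitrile sulfide to an alkene.

Same in both: the alkene `[CH2:5]=[CH:1]SC`, methyl vinyl sulfide, with a methylthio group on C1 and a terminal methylene at C5. Same too is the three-atom chain of the other partner, C8, N9 and S2, with a formal plus on N9 and a formal minus on S2. Two new bonds form in each reaction: C8-C1 and S2-C5. The nitrile carbon ends up on the alkene carbon that bears sulfur, and the terminal sulfur on the methylene. No bond breaks as drawn. C1-C5 drops to a single bond. C8-N9 is drawn triple in the reactant and double in the product.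

The one change is the group on C8. In the hydrogen member C8 carries a hydrogen atom; in the 4-cyanophenyl member it carries a benzene ring with a cyano group at the ring position opposite its bond to C8. Either way the varied group sits directly on C8, an atom that takes on a new bond. The cyano group itself stands at the other end of the benzene ring, away from the reacting atoms.

Each product is a neutral five-membered ring of three carbons, one nitrogen and one sulfur. Going round it: S2, N9, C8, C1, C5, back to S2.

One set of geometries, from B3LYP-D3(BJ)/def2-SVP, serves both kinds of energy, and the harmonic frequencies come from there too; two barriers that lie 1.0 kcal/mol or less apart count as too close to call; the level B3LYP-D3(BJ)/def2-SVP and the gas phase apply to every barrier here; the zero of both barriers is the separated molecules; for the free energies every molecule counts as an ideal gas at 1 atm and 298.15 K; two freely moving molecules have become one body at the saddle point, which trades translation and rotation for vibration, and the free energy counts this trade where the electronic energy does not.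

The barriers in electronic energy are 5.5 kcal/mol for the 4-cyanophenyl member and 5.9 kcal/mol for the hydrogen member; at 0.4 kcal/mol apart the two are too close to call.

For the 4-cyanophenyl member the barrier in free energy is 18.9 kcal/mol, for the hydrogen member it is 17.8 kcal/mol; the hydrogen member's is the lower by 1.1 kcal/mol.

From electronic energy to free energy the 4-cyanophenyl member's barrier moves by +13.4 kcal/mol and the hydrogen member's by +11.9 kcal/mol; the gap, the hydrogen member's barrier less the 4-cyanophenyl member's, goes from +0.4 kcal/mol to -1.1 kcal/mol: a move of 1.5 kcal/mol.

With 522 pairs of 364 reactions of this class counted, a barrier's move has a median size of 13.0 kcal/mol, a gap's move one of 0.5 kcal/mol, and eight of ten gaps move by no more than 1.0 kcal/mol; of the 284 pairs whose gap is called in electronic energy, the order in free energy is the same in 229, the reverse in 1 and too close to call in 54; this pair is one of those counted.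

For a further pair of this class, carry the gap over from electronic energy to free energy unchanged and allow 1.0 kcal/mol, which covers eight cases of ten; a barrier by itself moves by 13.0 kcal/mol in the median, at least twice as far as a gap (0.5 kcal/mol); none of these numbers says how accurate the harmonic treatment is.

With 1.5 kcal/mol, the move of this pair's gap lies beyond the allowance of 1.0 kcal/mol; the order of the two is too close to call in electronic energy and called in free energy, with the hydrogen member the lower.

How often such an estimate holds was counted on some computed cases of the class; for further cases it may hold less often.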